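Notes to self on the cycloaddition `[CH:1]#[N+:6][CH2-:2].CC(=O)O[CH:4]=[C:5](C)C>>CC(=O)O[C@H:4]1[CH:1]=[N:6][CH2:2][C:5]1(C)C`. Start with what the drawings show. The three-atom partner `[CH:1]#[N+:6][CH2-:2]` has a terminal carbon C1 bearing one hydrogen, a central N6 with the formal positive charge, and a methylene end C2 with the formal negative charge. The alkene `CC(=O)O[CH:4]=[C:5](C)C` carries an acetoxy group on C4, bound through oxygen, and two methyl groups on C5. C4 also keeps one hydrogen, while C5 has none.

Reading across to the product `CC(=O)O[C@H:4]1[CH:1]=[N:6][CH2:2][C:5]1(C)C`: C1-C4 forms and C2-C5 forms, so a five-membered ring closes. C4-C5 drops to a single bond, and C1-N6 drops from a triple to a double bond. In the ring, C4 is a stereocentre holding the acetoxy group, and its neighbour C5 is quaternary with both methyl groups. The formal charges on N6 and C2 are gone in the product as drawn.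

The saddle point and the minima on both sides were optimised at B3LYP-D3(BJ)/def2-SVP; every other level named below is a single point on those geometries. What is open: how high is the climb from the separated molecules to this saddle point? How does that number differ when another level is put on these geometries? And what does each level say about the energy of the ring against the two starting molecules?

One convention for these notes: unless something else is named, an energy here is an electronic energy at B3LYP-D3(BJ)/def2-SVP in the gas phase, and a barrier is counted from the separated molecules. For the geometry's own level the calculation gives a barrier in electronic energy above the separated molecules at B3LYP-D3(BJ)/def2-SVP in the gas phase that comes to 8.8 kcal/mol. Paired with it is a reaction energy of -66.5 kcal/mol in electronic energy between the separate, relaxed molecules of the two sides at B3LYP-D3(BJ)/def2-SVP in the gas phase.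

Same functional name, next basis set: on those geometries I get a barrier in electronic energy above the separated molecules at B3LYP-D3(BJ)/def2-TZVP//B3LYP-D3(BJ)/def2-SVP in the gas phase that comes to 10.8 kcal/mol. As for the shift, going from B3LYP-D3(BJ)/def2-SVP to B3LYP-D3(BJ)/def2-TZVP//B3LYP-D3(BJ)/def2-SVP, in electronic energy in the gas phase, raises the barrier, counted from the separated molecules, by 2.0 kcal/mol. The ring comes out with a reaction energy of -61.9 kcal/mol in electronic energy between the separate, relaxed molecules of the two sides at B3LYP-D3(BJ)/def2-TZVP//B3LYP-D3(BJ)/def2-SVP in the gas phase.

Next name in the series, again two basis sets. I have a barrier in electronic energy above the separated molecules at PBE0-D3(BJ)/def2-SVP//B3LYP-D3(BJ)/def2-SVP in the gas phase that comes to 8.1 kcal/mol, and going from B3LYP-D3(BJ)/def2-SVP to PBE0-D3(BJ)/def2-SVP//B3LYP-D3(BJ)/def2-SVP, in electronic energy in the gas phase, moves the barrier, counted from the separated molecules, by 0.8 kcal/mol, which counts as about the same. Then comes a barrier in electronic energy above the separated molecules at PBE0-D3(BJ)/def2-TZVP//B3LYP-D3(BJ)/def2-SVP in the gas phase that comes to 9.6 kcal/mol, and going from B3LYP-D3(BJ)/def2-SVP to PBE0-D3(BJ)/def2-TZVP//B3LYP-D3(BJ)/def2-SVP, in electronic energy in the gas phase, moves the barrier, counted from the separated molecules, by 0.8 kcal/mol, which counts as about the same.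

Two levels remain, each with its own basis set. One of them returns a barrier in electronic energy above the separated molecules at M06-2X/6-311+G(d,p)//B3LYP-D3(BJ)/def2-SVP in the gas phase that comes to 9.8 kcal/mol, and going from B3LYP-D3(BJ)/def2-SVP to M06-2X/6-311+G(d,p)//B3LYP-D3(BJ)/def2-SVP, in electronic energy in the gas phase, moves the barrier, counted from the separated molecules, by 0.9 kcal/mol, which counts as about the same. The remaining one has a barrier in electronic energy above the separated molecules at ωB97X-D/def2-TZVP//B3LYP-D3(BJ)/def2-SVP in the gas phase that comes to 13.4 kcal/mol. For this level, going from B3LYP-D3(BJ)/def2-SVP to ωB97X-D/def2-TZVP//B3LYP-D3(BJ)/def2-SVP, in electronic energy in the gas phase, raises the barrier, counted from the separated molecules, by 4.5 kcal/mol. Outside that comparison, ωB97M-V/def2-TZVP, which benchmarks usually find more accurate, gives this step a reaction energy of -74.1 kcal/mol on the same geometries.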